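`CC[C:1]([C:3](C)=[CH2:6])=[CH2:7].FC(F)C[CH:8]=[O:9]`

The ring in which the bonds change consists of six reacting atoms at the saddle point, C6, C3, C1, C7, O9 and C8, in the reaction `CC[C:1]([C:3](C)=[CH2:6])=[CH2:7].FC(F)C[CH:8]=[O:9]>>CC[C:1]1=[C:3](C)[CH2:6][C@@H:8](CC(F)F)[O:9][CH2:7]1`. This saddle point is the exo one. As drawn, from left to right, this step is a hetero-Diels-Alder reaction of a diene with a heterodienophile.

The diene `[CH2:6]=[C:3](C)[C:1](=[CH2:7])CC` is a chain of four carbons, C6, C3, C1 and C7, with double bonds between C6 and C3 and between C1 and C7. An ethyl group stands on C1 and a methyl group on C3, while C6 and C7 are methylene ends. The heterodienophile `[O:9]=[CH:8]CC(F)F` is an aldehyde with C8 as its carbonyl carbon, O9 as its oxygen and a difluoroethyl group on C8. Two bonds form, C6-C8 and C7-O9. C8-O9 drops to a single bond, C6-C3 and C1-C7 each drop to a single bond, and C3-C1 rises to a double bond. In the product `CC[C:1]1=[C:3](C)[CH2:6][C@@H:8](CC(F)F)[O:9][CH2:7]1`, O9 links C8 to C7 in a ring of six atoms, and the ring's double bond joins C1 and C3, which still carry the ethyl and methyl groups.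

The saddle point and the minima on both sides were optimised at B3LYP-D3(BJ)/def2-SVP in the gas phase, and every other level here is a single-point calculation on those structures. How high is the barrier at the geometry's own level, and what is the reaction energy? How far do the two numbers differ from one level to the next?

Unless the sentence names something else, read every energy as electronic energy at B3LYP-D3(BJ)/def2-SVP in the gas phase and every barrier as measured from the separated molecules. For the geometry's own level, the step has a barrier of 15.8 kcal/mol at B3LYP-D3(BJ)/def2-SVP in the gas phase, in electronic energy, above the separated molecules. Between its two sides stands a reaction energy of -31.6 kcal/mol at B3LYP-D3(BJ)/def2-SVP in the gas phase, in electronic energy, between the separate, relaxed molecules of the two sides.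

On these same structures the step also has a barrier of 24.1 kcal/mol at B3LYP/def2-SVP//B3LYP-D3(BJ)/def2-SVP in the gas phase, in electronic energy, above the separated molecules. Its two sides are separated by a reaction energy of -25.8 kcal/mol at B3LYP/def2-SVP//B3LYP-D3(BJ)/def2-SVP in the gas phase, in electronic energy, between the separate, relaxed molecules of the two sides. At B3LYP-D3(BJ)/def2-SVP, in electronic energy, the D3(BJ) dispersion term lowers the barrier, counted from the separated molecules, by 8.3 kcal/mol.

A further single point gives the step a barrier of 15.0 kcal/mol at B3LYP-D3(BJ)/6-31G(d)//B3LYP-D3(BJ)/def2-SVP in the gas phase, in electronic energy, above the separated molecules. The two sides stand apart by a reaction energy of -31.3 kcal/mol at B3LYP-D3(BJ)/6-31G(d)//B3LYP-D3(BJ)/def2-SVP in the gas phase, in electronic energy, between the separate, relaxed molecules of the two sides. With B3LYP-D3(BJ)/def2-SVP as the reference, B3LYP-D3(BJ)/6-31G(d)//B3LYP-D3(BJ)/def2-SVP moves the barrier, counted from the separated molecules, by no more than 0.8 kcal/mol, in electronic energy in the gas phase: the two values count as about the same.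

The last single point gives the step a barrier of 23.4 kcal/mol at B3LYP/6-31G(d)//B3LYP-D3(BJ)/def2-SVP in the gas phase, in electronic energy, above the separated molecules. For its two sides there is a reaction energy of -25.5 kcal/mol at B3LYP/6-31G(d)//B3LYP-D3(BJ)/def2-SVP in the gas phase, in electronic energy, between the separate, relaxed molecules of the two sides. With B3LYP-D3(BJ)/def2-SVP as the reference, B3LYP/6-31G(d)//B3LYP-D3(BJ)/def2-SVP gives a barrier, counted from the separated molecules, that is 7.6 kcal/mol higher, in electronic energy in the gas phase.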